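The first thought on seeing `[CH2:6]=[S+:9][O-:2].O=C(C(F)(F)F)[C:3]1=[CH:5]CCC1>>O=C(C(F)(F)F)[C@@:3]12CCC[C@@H:5]1[O:2][S:9][CH2:6]2` would be that the carbon end and the oxygen end of the small molecule should both reach across the ring double bond of the other at once. As drawn, from left to right, this step is a 1,3-dipolar cycloaddition of a sulfine (a thiocarbonyl oxide) to an alkene. The group on the reacting carbon of the ring sits under the dipole's middle atom, and the ring that holds the reacting double bond points away from that atom. Partner A is `[CH2:6]=[S+:9][O-:2]`, which bears O2, C6 and S9, and partner B is `O=C([C:3]1=[CH:5]CCC1)C(F)(F)F`, which bears C3 and C5.

Which bonds must change, going by the drawing? C6-C3 and O2-C5 form, C3-C5 drops to a single bond, and C6-S9 drops to a single bond. The atoms O2, S9, C6, C3 and C5 end up in a new ring of five atoms, fused to the carbocycle. C3 keeps the trifluoroacetyl group and ends up bonded to four carbons.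

How close should the two new contacts be at the saddle point? The forecaster reasoned that the trifluoroacetyl group would pull electrons out of the double bond and leave C5 as its electrophilic end. It reasoned that the formally negative oxygen would be the nucleophilic end of the dipole, so O2 should come close to C5. The forecaster thought C6-C3 should stay the longer contact, since that bond would create a quaternary carbon beside the acyl group.

How high should the barrier be? The forecaster reasoned that an activated alkene and a reactive, unstabilized dipole should keep the electronic climb down. It argued that two molecules joining in one rigid cyclic arrangement would pay in entropy, and it expected the free-energy barrier from the separated molecules to carry that cost.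

Where on the path should the saddle point lie? The forecaster reasoned that one fairly developed bond and one long contact would mean a partly formed ring. It concluded that the transition state should sit centrally on the path.

What does the saddle point look like? In the calculation, the path runs in one stage, and the saddle point has a single imaginary frequency of 409i cm-1. The optimised structure places C6-C3 at 2.44 Å at the transition state. The forecast of 2.55 Å for C6-C3 came out 0.11 Å too long, which counts as a hit. At the oxygen end the geometry shows O2-C5 at 1.93 Å. The forecast of 2.05 Å for O2-C5 came out 0.12 Å too long, which counts as a hit. The closed ring has C6-C3 at 1.56 Å at the product end of the path and O2-C5 at 1.43 Å.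

How far have the bonds come at that point? By bond order is meant the Wiberg bond order in the IAO basis, by charge the IAO charge, at B3LYP-D3(BJ)/def2-SVP. The saddle point carries a C6-C3 bond order of 0.26 at the transition state and an O2-C5 bond order of 0.44. Of the bonds already present, the structure has a C6-S9 bond order of 1.45, a C3-C5 bond order of 1.33 and an S9-O2 bond order of 1.10. C6-C3 has covered 27% of the way to its product bond order, and O2-C5 has covered 45% of the way to its product bond order. The two forming bonds have made 36% of their change in bond order on average, with a synchronicity of 0.75 at the transition state. On the position of the saddle point along the path, the blind forecast that the transition state would be central does not hold: the saddle point is early.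

What does it cost to bring the two molecules into this shape? Unless something else is named, an energy here is a free energy (low modes after Grimme, 1 M) at ωB97M-V/def2-TZVP on geometries from B3LYP-D3(BJ)/def2-SVP in the gas phase, and a barrier is counted from the separated molecules. The electronic distortion energy of partner A at B3LYP-D3(BJ)/def2-SVP in the gas phase, 11.5 kcal/mol, is larger than that of partner B, 10.0 kcal/mol. Set against that stands an electronic interaction energy of -19.8 kcal/mol between the two distorted partners at the transition state at B3LYP-D3(BJ)/def2-SVP in the gas phase.

Where do the frontier orbitals of the two partners stand? Partner A shows the HOMO of partner A at -7.3 eV at B3LYP-D3(BJ)/def2-SVP and the LUMO of partner A at -2.3 eV at B3LYP-D3(BJ)/def2-SVP. Partner B shows the HOMO of partner B at -7.4 eV at B3LYP-D3(BJ)/def2-SVP and the LUMO of partner B at -2.3 eV at B3LYP-D3(BJ)/def2-SVP. Across the pair, the gap from the HOMO of partner A to the LUMO of partner B at B3LYP-D3(BJ)/def2-SVP, 4.9 eV, and the gap from the HOMO of partner B to the LUMO of partner A at B3LYP-D3(BJ)/def2-SVP, 5.1 eV, are about the same.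

How does the step come out, from one side of the arrow to the other? The calculation arrives at a reaction energy in free energy (low modes after Grimme, 1 M) between the separate, relaxed molecules of the two sides at ωB97M-V/def2-TZVP//B3LYP-D3(BJ)/def2-SVP in the gas phase that comes to -16.6 kcal/mol.

And the barrier itself? With the saddle point and the minima on both sides kept as optimised at B3LYP-D3(BJ)/def2-SVP, the barrier in free energy (low modes after Grimme, 1 M) above the separated molecules in the gas phase comes to 15.1 kcal/mol at B3LYP-D3(BJ)/def2-SVP, 26.1 kcal/mol at B3LYP/6-31G(d), 23.5 kcal/mol at ωB97X-D/6-311+G(d,p), 20.3 kcal/mol at ωB97X-D/def2-SVP and 26.8 kcal/mol at ωB97M-V/def2-TZVP. The blind forecast of 24.0 kcal/mol for the barrier in free energy (low modes after Grimme, 1 M) above the separated molecules at ωB97M-V/def2-TZVP//B3LYP-D3(BJ)/def2-SVP in the gas phase came out 2.8 kcal/mol too low.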